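The step `CC[N:1]=[N+:3]=[N-:8].FC(F)(F)Oc1ccc([C:5]#[N:4])cc1>>CC[n:1]1[n:3][n:8][n:4][c:5]1-c1ccc(OC(F)(F)F)cc1` has two bonds to make, N1-C5 and N8-N4. As drawn, from left to right, this step is a 1,3-dipolar cycloaddition of an organic azide to a cyano group. On the left stand two molecules. Ethyl azide, `CC[N:1]=[N+:3]=[N-:8]`, is an open chain of three nitrogens: N1 carries the ethyl group, the middle atom N3 carries the formal positive charge and the terminal atom N8 the formal negative charge, with N1-N3 and N3-N8 both drawn as double bonds. Its partner, `[N:4]#[C:5]c1ccc(OC(F)(F)F)cc1`, is a benzene ring bearing two groups para to one another, a trifluoromethoxy group and a cyano group, whose C5-N4 is drawn as a triple bond. On the right stands one molecule, `CC[n:1]1[n:3][n:8][n:4][c:5]1-c1ccc(OC(F)(F)F)cc1`, a tetrazole: a ring of five atoms, four of them nitrogen and one carbon, with no formal charge anywhere in the structure. The new bond N1-C5 joins the ethyl-bearing end of the azide to the cyano carbon, and the new bond N8-N4 joins the terminal end of the azide to the cyano nitrogen. No bond between the reacting atoms is gone as drawn: N1-N3, N3-N8 and C5-N4 remain as bonds of the new ring, which is drawn with ring bonds in place of the separate double and triple bonds of the left side. None of the five reacting atoms bears a hydrogen on either side. The ethyl group and the benzene ring stand on neighbouring ring atoms of the product, N1 and C5.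

In this class two molecules become one; geometries, harmonic frequencies and energies are all computed at B3LYP-D3(BJ)/def2-SVP in the gas phase; both reaction energies are taken between the separate, relaxed molecules of the two sides, the reactant side's energy being taken off the product side's; the free energies refer to 298.15 K and to ideal gases at 1 atm each; by the entropy term is meant minus the temperature times the step's change of entropy: plus where entropy falls, minus where it rises. This step's reaction energy: -33.0 kcal/mol in electronic energy, -14.5 kcal/mol in free energy; the correction is +18.5 kcal/mol. The entropy term, taken alone, is +15.5 kcal/mol: joining two molecules into one turns translation and rotation into vibration; zero-point energy and thermal enthalpy make up the other +3.0 kcal/mol of the correction. Taking every class together, over 30,148 computed steps in which two molecules become one, none larger than 28 non-hydrogen atoms, the median of the corrections is +18.1 kcal/mol and four in five fall between +16.0 kcal/mol and +19.8 kcal/mol; for a similar step of a class not counted here the rule by the count of molecules says: add 18.1 kcal/mol to its electronic reaction energy; margin 2.1 kcal/mol. The margin is too narrow for some kinds of joining, though, whose correction is only about 15 kcal/mol. Taken by itself, this class has 31 counted steps with a median correction of +17.5 kcal/mol, and +16.9 kcal/mol to +18.2 kcal/mol holds four in five; this step lies over that range. For a further step of the class: add 17.5 kcal/mol to its electronic reaction energy to obtain the one in free energy; margin 0.7 kcal/mol, that range's farthest reach from its median, which covers at least four in five of the counted steps; what the margin covers is the correction's spread, not the error of a reaction energy. On this step, by the count of molecules alone, -33.0 kcal/mol plus 18.1 kcal/mol gives -14.9 kcal/mol, which lies 0.4 kcal/mol from the computed -14.5 kcal/mol: inside the count's margin of 2.1 kcal/mol. By the class's median, -33.0 kcal/mol plus 17.5 kcal/mol, the estimate for this step is -15.5 kcal/mol: a gap of 1.0 kcal/mol to the computed -14.5 kcal/mol, outside the class's margin of 0.7 kcal/mol; here the rule by the count of molecules comes nearer.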